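`O=c1o[cH:9][cH:1][cH:4][cH:7]1.c1csc([CH:6]=[CH2:5])c1>>O=C1O[C@@H:9]2[CH:1]=[CH:4][C@H:7]1[C@@H:6](c1cccs1)[CH2:5]2`

`O=c1o[cH:9][cH:1][cH:4][cH:7]1.C1CC1[CH:6]=[CH2:5]>>O=C1O[C@@H:9]2[CH:1]=[CH:4][C@H:7]1[C@@H:6](C1CC1)[CH2:5]2`

Taken from left to right as drawn, the one reaction is a Diels-Alder reaction of a 2-pyrone with an alkene and so is the other.

Both reactions have the same pyrone on the left-hand side, with C9 bonded to the ring oxygen and C7 bonded to the carbonyl carbon. Beside it stands an alkene with the double bond C6-C5, in which C5 is the methylene end and C6 carries the group, in the 2-thienyl member and in the cyclopropyl member alike. On the right-hand side of each reaction the two molecules have become one bridged bicyclic molecule. In both members, the right-hand side has two bonds that the left-hand side lacks: C7-C6 forms and C9-C5 forms. C6-C5 drops to a single bond, C7-C4 drops to a single bond, C1-C9 drops to a single bond and C4-C1 rises to a double bond. None of the bonds between labelled atoms is gone. The one group that is changed is the substituent on C6: 2-thienyl in the 2-thienyl member, cyclopropyl in the cyclopropyl member. On each side of each reaction that group sits directly on C6, an atom whose bonds change. On the right-hand side, C6 links it to C7 and to C5.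

Structures are not part of the comparison: reactants and products are those optimised at B3LYP-D3(BJ)/def2-SVP for both levels; which member has the lower, that is the more negative, reaction energy is said only for differences above 1.0 kcal/mol; either member's reaction energy is a difference between the separate, relaxed molecules of the two sides: right-hand side less left-hand side; what is compared throughout is the electronic reaction energy in the gas phase.

The 2-thienyl member has a reaction energy of -23.1 kcal/mol at B3LYP-D3(BJ)/def2-SVP, the cyclopropyl member one of -25.6 kcal/mol, so that the cyclopropyl member lies 2.5 kcal/mol lower.

The reaction energies at ωB97M-V/def2-TZVP are -28.6 kcal/mol (the 2-thienyl member) and -30.7 kcal/mol (the cyclopropyl member): the cyclopropyl member is lower in reaction energy by 2.1 kcal/mol.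

Run the cyclopropyl member's reaction forwards and the 2-thienyl member's backwards, on paper: the energy of that exchange is the cyclopropyl member's reaction energy less the 2-thienyl member's.

The shifts from B3LYP-D3(BJ)/def2-SVP to ωB97M-V/def2-TZVP are -5.5 kcal/mol (the 2-thienyl member) and -5.1 kcal/mol (the cyclopropyl member): the difference goes from -2.5 kcal/mol to -2.1 kcal/mol, a change of 0.4 kcal/mol.

From 125 reactions of this class 178 pairs were formed and counted: a reaction energy shifts by 5.2 kcal/mol in the median, a difference by 0.6 kcal/mol (sizes only); eight in ten differences change by 1.3 kcal/mol at most; a lower member can be named at B3LYP-D3(BJ)/def2-SVP in 124 pairs: at ωB97M-V/def2-TZVP the same member is lower in 101, the other in none, and the call is too close in 23; this pair was itself counted.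

For a pair of the class that was not counted, the difference at ωB97M-V/def2-TZVP can be put equal to the one at B3LYP-D3(BJ)/def2-SVP, a rule that is off by 1.3 kcal/mol or less eight times out of ten; in 101 of the 124 ranked pairs the lower member stays the same; the 0.6 kcal/mol of a difference compares with 5.2 kcal/mol for a reaction energy on its own: at least double; the 1.3 kcal/mol reflects how the differences scatter, not how accurate either level is.

This pair: a change of 0.4 kcal/mol in the difference, within the 1.3 kcal/mol that covers eight pairs in ten; at B3LYP-D3(BJ)/def2-SVP as at ωB97M-V/def2-TZVP, the lower reaction energy belongs to the cyclopropyl member.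

How often such an estimate holds was counted on some computed cases of the class; for further cases it may hold less often.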